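Note to self, one saddle point at several levels: `O=[S:7]1(=O)[CH2:6][C:4](F)=[CH:3][C@@H:1]1c1ccccc1>>O=[S:7]=O.F[C:4](=[CH2:6])/[CH:3]=[CH:1]/c1ccccc1`. A phenyl group sits on C1, right next to S7, and a fluorine sits on C4. C3 carries one hydrogen, and C6 is a methylene group bound to S7. The ring of the reactant has five atoms: S7, C6, C4, C3 and C1. The two oxygens stay on S7 and leave with it.

As drawn, from left to right, this step is a cheletropic loss of sulfur dioxide from a 3-sulfolene to a diene.

Reading the two sides against each other: C6-S7 and C1-S7 break. C6-C4 and C3-C1 rise to double bonds, and C4-C3 drops to a single bond. The saddle point and the minima on both sides were optimised at B3LYP-D3(BJ)/def2-SVP, and every other level here is a single point on those geometries.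

Open questions for me: how high does the saddle point lie over the reactant, does the step as drawn release or cost energy, and how far apart do the numbers from these levels lie?

What follows is electronic energy at B3LYP-D3(BJ)/def2-SVP in the gas phase wherever nothing else is named, with each barrier counted from the reactant at its lowest located minimum. For the step itself the calculation finds a barrier of 14.6 kcal/mol in electronic energy above the reactant at its lowest located minimum at B3LYP-D3(BJ)/def2-SVP in the gas phase. Between the two sides there is a reaction energy of 0.5 kcal/mol in electronic energy between the separate, relaxed molecules of the two sides at B3LYP-D3(BJ)/def2-SVP in the gas phase.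

What happens with the dispersion term left out? The step has a barrier of 13.2 kcal/mol in electronic energy above the reactant at its lowest located minimum at B3LYP/def2-SVP//B3LYP-D3(BJ)/def2-SVP in the gas phase. Between its two sides stands a reaction energy of -8.9 kcal/mol in electronic energy between the separate, relaxed molecules of the two sides at B3LYP/def2-SVP//B3LYP-D3(BJ)/def2-SVP in the gas phase. At B3LYP-D3(BJ)/def2-SVP, in electronic energy, the D3(BJ) dispersion term raises the barrier, counted from the reactant at its lowest located minimum, by 1.4 kcal/mol.

What comes with another level on this basis set? The step carries a barrier of 23.1 kcal/mol in electronic energy above the reactant at its lowest located minimum at ωB97X-D/def2-SVP//B3LYP-D3(BJ)/def2-SVP in the gas phase. For the two sides I note a reaction energy of 5.2 kcal/mol in electronic energy between the separate, relaxed molecules of the two sides at ωB97X-D/def2-SVP//B3LYP-D3(BJ)/def2-SVP in the gas phase. Against the geometry's own level: going from B3LYP-D3(BJ)/def2-SVP to ωB97X-D/def2-SVP//B3LYP-D3(BJ)/def2-SVP, in electronic energy in the gas phase, raises the barrier, counted from the reactant at its lowest located minimum, by 8.6 kcal/mol.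

And with a different basis set? The calculation has a barrier of 24.2 kcal/mol in electronic energy above the reactant at its lowest located minimum at M06-2X/6-31G(d)//B3LYP-D3(BJ)/def2-SVP in the gas phase. The two sides are separated by a reaction energy of 7.8 kcal/mol in electronic energy between the separate, relaxed molecules of the two sides at M06-2X/6-31G(d)//B3LYP-D3(BJ)/def2-SVP in the gas phase. Going from B3LYP-D3(BJ)/def2-SVP to M06-2X/6-31G(d)//B3LYP-D3(BJ)/def2-SVP, in electronic energy in the gas phase, raises the barrier, counted from the reactant at its lowest located minimum, by 9.6 kcal/mol.

And with yet another basis set? The step comes out with a barrier of 25.2 kcal/mol in electronic energy above the reactant at its lowest located minimum at PBE0-D3(BJ)/def2-TZVP//B3LYP-D3(BJ)/def2-SVP in the gas phase. Its two sides stand at a reaction energy of 16.7 kcal/mol in electronic energy between the separate, relaxed molecules of the two sides at PBE0-D3(BJ)/def2-TZVP//B3LYP-D3(BJ)/def2-SVP in the gas phase. Going from B3LYP-D3(BJ)/def2-SVP to PBE0-D3(BJ)/def2-TZVP//B3LYP-D3(BJ)/def2-SVP, in electronic energy in the gas phase, raises the barrier, counted from the reactant at its lowest located minimum, by 10.6 kcal/mol.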